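Bonds to make and break in `CC(O)[C:3](=O)[C:1](=[O:2])[N:6](C)C>>[O+:2]#[C-:1].CC(O)[C:3](=O)[N:6](C)C`: N6-C3, C3-C1, N6-C1, and C1-O2 as well. The steps of one class all share one pattern of changing bonds between the same elements; in this step a carbon-nitrogen bond forms, a carbon-carbon bond breaks, a carbon-nitrogen bond breaks and a carbon-oxygen double bond becomes a triple bond; the members are steps that start from one molecule, taken from a public data set and computed anew. Membership goes by the changing bonds and by which of them share an atom, not by what else the molecule bears; the largest member has 10 non-hydrogen atoms.

The reactant is one open-chain molecule, neutral as drawn, with no formal charge on any atom, and its two carbonyl carbons are bonded directly to each other. C1 is an amide carbon: it bears O2 through a double bond, the nitrogen N6, and C3. C3 is a ketone carbon: it bears its own doubly bonded oxygen, C1, and a carbon that carries a hydroxyl group, a methyl group and a hydrogen. Neither C1 nor C3 bears a hydrogen of its own. N6 bears two methyl groups beside C1, and it has no hydrogen either.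

In this one step, N6-C3 forms, C3-C1 breaks and N6-C1 breaks, while C1-O2 rises to a triple bond. At the saddle point, N6, C1 and C3 form a three-membered ring, and O2 lies outside that ring.

One molecule gives two. The new small molecule is carbon monoxide, `[C-:1]#[O+:2]`: C1 now bears O2 alone, drawn with a negative formal charge on C1 and a positive one on O2. The other product is `CC(O)[C:3](=O)[N:6](C)C`, in which the new N6-C3 bond makes C3 an amide carbon, bonded to its oxygen, to N6 and to the hydroxyl-bearing carbon.

Measured from the minimum at the reactant end of the path, the two barriers share one level, B3LYP-D3(BJ)/def2-SVP, which also gave geometries and harmonic frequencies; the gas counts as ideal, 1 atm, 298.15 K; in this class one molecule passes through the saddle point. A free energy of activation holds more than the electronic barrier: the changes in zero-point energy and thermal enthalpy, and the entropy change times minus the temperature. For this step the calculation gives 61.2 kcal/mol in electronic energy and 60.5 kcal/mol in free energy: its correction is -0.7 kcal/mol. 61 steps counted for the class: a median correction of -2.4 kcal/mol, four in five between -3.4 kcal/mol and -1.4 kcal/mol; this step's correction lies over that range. To estimate a further step of this class, take 2.4 kcal/mol off its electronic barrier and expect to be within 1.0 kcal/mol, as for at least four in five counted steps. Applied here the rule yields 58.8 kcal/mol, the calculation 60.5 kcal/mol; that leaves 1.7 kcal/mol, which is outside the margin.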